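Let us start with the drawing in front of you: `CC/[CH:2]=[CH:4]/[CH:1]=[O:8].CO[C:3](C)=[CH2:9]>>CC[C@@H:2]1[CH:4]=[CH:1][O:8][C@@:3](C)(OC)[CH2:9]1`. What sits where? C2 carries an ethyl group and is double-bonded to C4. C4 is joined to C1, the aldehyde carbon, and C1 is double-bonded to O8. In the partner, C3 carries a methoxy group and a methyl group, and C9 is a bare methylene end, double-bonded to C3.

Which bonds change? C2-C9 forms and O8-C3 forms. C2-C4 drops to a single bond, C9-C3 drops to a single bond, C1-O8 drops to a single bond, and C4-C1 rises to a double bond. The product is a six-membered ring that holds O8. As drawn, from left to right, this step is a hetero-Diels-Alder reaction of a heterodiene with an alkene.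

What might you reason from the drawing alone? Our forecaster reasoned that the methoxy group on C3 should push density onto C9. It reasoned that the carbonyl oxygen should pull density from C2. The forecaster thought that a nucleophilic C9 should attack an electrophilic C2. It reasoned that this match should lower the barrier. It expected a concerted but strongly polarised transition state. The forecaster reasoned that two pi bonds should be traded for two sigma bonds. It expected a release of energy smaller than in an all-carbon ring closure.

Now, how high is the barrier? Fix your convention first: unless the sentence names something else, read every energy as electronic energy at ωB97M-V/def2-TZVP on geometries from B3LYP-D3(BJ)/def2-SVP in the gas phase and every barrier as measured from the separated molecules. The transition state computed for this step is the endo one. Endo and exo go by the alkene's methyl group here, and not by its ether group. The calculation gives a barrier of 21.4 kcal/mol at ωB97M-V/def2-TZVP//B3LYP-D3(BJ)/def2-SVP in the gas phase, in electronic energy, above the separated molecules. As for the height of the climb, the blind forecast of 22.0 kcal/mol for the barrier in electronic energy above the separated molecules at ωB97M-V/def2-TZVP//B3LYP-D3(BJ)/def2-SVP in the gas phase turned out 0.6 kcal/mol too high, which counts as a hit.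

But where do you start counting? Two partners can stand apart, or they can sit together in a complex. That second zero yields a barrier of 21.5 kcal/mol at ωB97M-V/def2-TZVP//B3LYP-D3(BJ)/def2-SVP in the gas phase, in electronic energy, above the complex of the two partners. And on the geometry's own level, how far apart do the two zeros lie? Counted from the complex of the two partners the barrier in electronic energy at B3LYP-D3(BJ)/def2-SVP in the gas phase is 3.6 kcal/mol higher than counted from the separated molecules. The depth of the complex is no sharp number here: in a double-zeta basis close partners borrow each other's basis functions, and that lowers both the complex and the transition state by a few kcal/mol against the separated molecules.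

Now keep the geometries and change only the method. On the geometries optimised at B3LYP-D3(BJ)/def2-SVP, the saddle point's and those of the minima on both sides, the barrier in electronic energy above the separated molecules in the gas phase comes to 14.4 kcal/mol at B3LYP-D3(BJ)/def2-SVP, 20.8 kcal/mol at M06-2X/def2-TZVP, 19.9 kcal/mol at ωB97X-D/6-311+G(d,p), 17.2 kcal/mol at ωB97X-D/def2-SVP and 21.4 kcal/mol at ωB97M-V/def2-TZVP. Take the shifts one at a time. First, with B3LYP-D3(BJ)/def2-SVP as the reference, M06-2X/def2-TZVP//B3LYP-D3(BJ)/def2-SVP gives a barrier, counted from the separated molecules, that is 6.4 kcal/mol higher, in electronic energy in the gas phase. Next, with B3LYP-D3(BJ)/def2-SVP as the reference, ωB97X-D/6-311+G(d,p)//B3LYP-D3(BJ)/def2-SVP gives a barrier, counted from the separated molecules, that is 5.5 kcal/mol higher, in electronic energy in the gas phase. Then, with B3LYP-D3(BJ)/def2-SVP as the reference, ωB97X-D/def2-SVP//B3LYP-D3(BJ)/def2-SVP gives a barrier, counted from the separated molecules, that is 2.8 kcal/mol higher, in electronic energy in the gas phase.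

What about a solvent? Here the barrier, counted from the separated molecules, moves by 0.6 kcal/mol on the way from the gas phase into a conductor-like polarizable continuum model of toluene, at B3LYP-D3(BJ)/def2-SVP, in electronic energy: the two values count as about the same. Next, the barrier, counted from the separated molecules, rises by 1.3 kcal/mol on the way from the gas phase into the SMD (solvation model based on density) continuum model of toluene, at B3LYP-D3(BJ)/def2-SVP, in electronic energy. Then, the barrier, counted from the separated molecules, moves by 0.9 kcal/mol on the way from the gas phase into a conductor-like polarizable continuum model of acetonitrile, at B3LYP-D3(BJ)/def2-SVP, in electronic energy: the two values count as about the same. Finally, the barrier, counted from the separated molecules, rises by 1.2 kcal/mol on the way from the gas phase into the SMD (solvation model based on density) continuum model of acetonitrile, at B3LYP-D3(BJ)/def2-SVP, in electronic energy.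

Where does the step lead you? The path ends with a reaction energy of -30.7 kcal/mol at ωB97M-V/def2-TZVP//B3LYP-D3(BJ)/def2-SVP in the gas phase, in electronic energy, between the minima at the two ends of the path. Its geometry level has a reaction energy of -26.3 kcal/mol at B3LYP-D3(BJ)/def2-SVP in the gas phase, in electronic energy, between the minima at the two ends of the path. The other count yields a reaction energy of -31.0 kcal/mol at ωB97M-V/def2-TZVP//B3LYP-D3(BJ)/def2-SVP in the gas phase, in electronic energy, between the separate, relaxed molecules of the two sides. The blind forecast of -24.0 kcal/mol for the reaction energy in electronic energy between the separate, relaxed molecules of the two sides at ωB97M-V/def2-TZVP//B3LYP-D3(BJ)/def2-SVP in the gas phase turned out 7.0 kcal/mol too high.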